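`C/[C:9]([N:2]=[C:3]=O)=[C:8](/C)O`

Let us start with the bonds. C8-C3 forms, and that is the only new bond in the drawing. Around it the neighbours rearrange: C8-C9 drops to a single bond, C9-N2 rises to a double bond, and N2-C3 drops to a single bond. We write the starting material as `C/[C:9]([N:2]=[C:3]=O)=[C:8](/C)O` and what comes out as `C[C:9]1=[N:2][C:3](=O)[C:8]1(C)O`.

Now we read the atoms. C8 carries a methyl group and the hydroxyl group. C9 carries the other methyl group and N2. C3 is the middle carbon of the isocyanate group, bonded to N2 on one side and to its oxygen on the other. C8 is joined to C9, C9 to N2, N2 to C3, so the new bond closes a ring. At the saddle point the reacting atoms C8, C9, N2 and C3 form a ring of four atoms. In the product C3 keeps its oxygen as a carbonyl group, and C8 holds four substituents.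

What does it cost to bring C8 to C3? And how does that number move when we keep the geometries and change the level?

Before any energy goes on the board, we fix our convention: the level is B3LYP-D3(BJ)/def2-SVP in the gas phase and the energies are given in electronic energy, unless something else is named; a barrier is counted from the minimum at the reactant end of the path.

For the climb, the calculation gives a barrier of 45.3 kcal/mol in electronic energy above the minimum at the reactant end of the path at B3LYP-D3(BJ)/def2-SVP in the gas phase. Between the two ends it gives a 23.5 kcal/mol reaction energy in electronic energy between the minima at the two ends of the path at B3LYP-D3(BJ)/def2-SVP in the gas phase.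

Now we go through the others, one after another. The next one on our board yields a barrier of 43.5 kcal/mol in electronic energy above the minimum at the reactant end of the path at M06-2X/def2-TZVP//B3LYP-D3(BJ)/def2-SVP in the gas phase. As for the shift, set against B3LYP-D3(BJ)/def2-SVP, M06-2X/def2-TZVP//B3LYP-D3(BJ)/def2-SVP lowers the barrier, counted from the minimum at the reactant end of the path, by 1.8 kcal/mol, both in electronic energy in the gas phase. For the two ends the calculation gives an 18.7 kcal/mol reaction energy in electronic energy between the minima at the two ends of the path at M06-2X/def2-TZVP//B3LYP-D3(BJ)/def2-SVP in the gas phase.

Then the third one. Here the calculation gives a barrier of 39.6 kcal/mol in electronic energy above the minimum at the reactant end of the path at ωB97M-V/def2-TZVP//B3LYP-D3(BJ)/def2-SVP in the gas phase. For the two ends it gives a 13.8 kcal/mol reaction energy in electronic energy between the minima at the two ends of the path at ωB97M-V/def2-TZVP//B3LYP-D3(BJ)/def2-SVP in the gas phase. As for the shift of the barrier, set against B3LYP-D3(BJ)/def2-SVP, ωB97M-V/def2-TZVP//B3LYP-D3(BJ)/def2-SVP lowers the barrier, counted from the minimum at the reactant end of the path, by 5.7 kcal/mol, both in electronic energy in the gas phase.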